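Student: How high is the barrier for moving the amidine carbon across this enamine, and what does the transition state look like?

Tutor: Let me begin with what a forecaster thought who saw only the drawn structures. The forecaster reasoned that a carbon group shifting from one end of a three-carbon unit to the other would have to bridge both ends in a tight arrangement of four centres. It reasoned that orbital overlap would be poor in such an arrangement, so the barrier should be high. The forecaster thought that the amino groups and the amidine unit could lend the transition state some ionic character, and that this would take something off the cost. It expected the geometric penalty to remain the main term of the barrier.

On the position of the saddle point, the forecaster argued that the bond given up and the bond made would be carbon-carbon single bonds of one type. It assumed that reactant and product should lie close in stability, so the migrating carbon should sit about midway between its two partners. Both distances were expected to be long, beyond normal bonding. The forecaster guessed the breaking bond to be slightly the shorter of the two, since it thought the receiving carbon would still have to pyramidalize under its amino group.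

Now the structures themselves. The reactant is `[H]/N=[C:9](/N)[CH2:7]/[C:3](N)=[CH:5]\N` and the product is `[H]/N=[C:9](/N)[CH:5](N)[C:3](N)=[CH2:7]`. C9 is the amidine carbon. In the reactant it is bonded to the methylene carbon C7; in the product it is bonded to C5, the carbon that bears an amino group. C7-C9 breaks and C9-C5 forms. C3 sits between C7 and C5, and the drawn double bond moves across it: C3-C5 drops to a single bond and C7-C3 rises to a double bond. At the transition state the reacting atoms C9, C7, C3 and C5 form a ring of four atoms.

Take the geometry next, starting with the bond that is given up. The optimised reactant has a C7-C9 distance of 1.53 Å at the reactant end of the path, and the saddle point has a C7-C9 distance of 2.44 Å at the transition state. On this distance, the forecast of 2.20 Å for C7-C9 came out 0.24 Å too short. The new bond reaches a C9-C5 distance of 1.55 Å at the product end of the path, and at the saddle point the optimised structure shows a C9-C5 distance of 2.47 Å at the transition state. The forecast of 2.26 Å for C9-C5 came out 0.21 Å too short.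

Distances alone do not tell how much bonding is left. A word on definitions: bond orders are Wiberg bond orders in the IAO basis and charges are IAO charges, at B3LYP-D3(BJ)/def2-SVP. The migrating carbon is tied to its two partners by C7-C9 with a bond order of 0.16 at the transition state and C9-C5 with a bond order of 0.15. The three-carbon unit has C7-C3 with a bond order of 1.28 and C3-C5 with a bond order of 1.26. In terms of progress, C7-C9 has made 85% of its change in bond order, while C9-C5 has made 15% of its change in bond order. Where that places the saddle point along the path: the blind forecast that the transition state would be central holds: the saddle point is central.

The structure is a true saddle point with a single imaginary frequency of 578i cm-1, and the path has a single stage.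

That leaves the energy. The convention is this: barriers are counted from the minimum at the reactant end of the path; unless something else is named they are given in electronic energy, in the gas phase, at ωB97M-V/def2-TZVP//B3LYP-D3(BJ)/def2-SVP. The two ends of the path are separated by a reaction energy of 0.4 kcal/mol in electronic energy between the minima at the two ends of the path at ωB97M-V/def2-TZVP//B3LYP-D3(BJ)/def2-SVP in the gas phase. For the climb, the optimisation level itself gives a barrier of 73.0 kcal/mol in electronic energy above the minimum at the reactant end of the path at B3LYP-D3(BJ)/def2-SVP in the gas phase. A second functional on the same geometries yields a barrier of 79.0 kcal/mol in electronic energy above the minimum at the reactant end of the path at M06-2X/def2-TZVP//B3LYP-D3(BJ)/def2-SVP in the gas phase. The reference level of this answer returns a barrier of 80.8 kcal/mol in electronic energy above the minimum at the reactant end of the path at ωB97M-V/def2-TZVP//B3LYP-D3(BJ)/def2-SVP in the gas phase. Against that value, the blind forecast of 52.0 kcal/mol for the barrier in electronic energy above the minimum at the reactant end of the path at ωB97M-V/def2-TZVP//B3LYP-D3(BJ)/def2-SVP in the gas phase came out 28.8 kcal/mol too low.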